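`CO[c:1]1[cH:7][cH:5]o[cH:9]1.FC(F)[CH:2]=[O:3]`

The question is what the swap of the difluoromethyl group on C2 for a 3-fluorophenyl group does to the barrier and to the transition state of this cycloaddition.

The answer starts from the reaction as drawn, `CO[c:1]1[cH:7][cH:5]o[cH:9]1.FC(F)[CH:2]=[O:3]>>CO[C:1]1=[CH:7][C@H:5]2O[C@@H:9]1[C@@H:2](C(F)F)[O:3]2`. In the furan `CO[c:1]1[cH:7][cH:5]o[cH:9]1` the methoxy group sits on C1, and C1 is bonded to C9. C9 and C5 are the two carbons bonded to the ring oxygen, and both of them react. The aldehyde `FC(F)[CH:2]=[O:3]` has C2 double-bonded to O3, with the difluoromethyl group directly on C2. In the other member the aldehyde is `Fc1cccc([CH:2]=[O:3])c1`, with the 3-fluorophenyl group on that same carbon. Two bonds form, C9-C2 and C5-O3. In the same step C2-O3, C1-C9 and C5-C7 drop to single bonds and C1-C7 rises to a double bond. The change thus sits on an atom of a new bond, and the furan stays untouched.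

The forecaster reasoned that the two fluorines would pull electron density away from C2 and make the aldehyde carbon strongly electrophilic. It thought that the 3-fluorophenyl group would be a weaker activator. The forecaster expected the conjugation of the aryl ring with the carbonyl to be partly disrupted as C2 pyramidalized. The forecaster concluded that the difluoromethyl member would have the lower barrier, and it guessed a definite gap between the two members.

Here the level is ωB97M-V/def2-TZVP//B3LYP-D3(BJ)/def2-SVP in the gas phase, energies are told in electronic energy and a barrier is measured from the separated molecules, save where something else is named. The blind forecast that the difluoromethyl member would have the lower barrier holds: the barrier in electronic energy above the separated molecules at ωB97M-V/def2-TZVP//B3LYP-D3(BJ)/def2-SVP in the gas phase for the 3-fluorophenyl member, 17.4 kcal/mol, is higher than that for the difluoromethyl member, 11.3 kcal/mol. On the size of the gap, the blind forecast of 4.0 kcal/mol for the gap by which the difluoromethyl member would lie below the other, both barriers taken in electronic energy above the separated molecules at ωB97M-V/def2-TZVP//B3LYP-D3(BJ)/def2-SVP in the gas phase, came out 2.1 kcal/mol too small. Member against member, the barrier in electronic energy above the separated molecules at ωB97M-V/def2-TZVP//B3LYP-D3(BJ)/def2-SVP in the gas phase of the 3-fluorophenyl member lies 6.1 kcal/mol above that of the difluoromethyl member.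

Now the two transition states, one forming bond at a time. The bond orders are of Wiberg's kind, in the IAO basis, at B3LYP-D3(BJ)/def2-SVP. The varied group stands on C2, and the bond to take up then is C9-C2. The share of its change in bond order that C9-C2 has made at the transition state of the difluoromethyl member, 66%, and that at the transition state of the 3-fluorophenyl member, 65%, are about the same. In the optimised structures, C9-C2 at the transition state of the difluoromethyl member, 1.82 Å, is shorter than that bond at the transition state of the 3-fluorophenyl member, 1.86 Å. The other forming bond is C5-O3. The share of its change in bond order that C5-O3 has made at the transition state of the difluoromethyl member, 33%, is smaller than that at the transition state of the 3-fluorophenyl member, 41%. For its distance, C5-O3 at the transition state of the difluoromethyl member, 2.11 Å, is longer than that bond at the transition state of the 3-fluorophenyl member, 2.01 Å. Within each member, at the transition state of the difluoromethyl member, C9-C2 is further along than C5-O3, and at the transition state of the 3-fluorophenyl member, C5-O3 is less advanced than C9-C2. Along the path as a whole, the transition state is central in both members. At the end of the path, the reaction energy in electronic energy between the separate, relaxed molecules of the two sides at ωB97M-V/def2-TZVP//B3LYP-D3(BJ)/def2-SVP in the gas phase for the difluoromethyl member, -9.5 kcal/mol, is lower than that for the 3-fluorophenyl member, -3.7 kcal/mol.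

Does the C5-O3 distance at the transition state go along with the barrier in this pair?

In this pair the lower barrier in electronic energy above the separated molecules at ωB97M-V/def2-TZVP//B3LYP-D3(BJ)/def2-SVP in the gas phase goes with the longer C5-O3 distance at the transition state.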